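`O=[c:5]1[o:6][c:3](-c2ccc(Cl)cc2)[n:7][s:4]1>>O=[C:5]=[O:6].Clc1ccc([C:3]#[N+:7][S-:4])cc1`

`CC[c:3]1[n:7][s:4][c:5](=O)[o:6]1>>CC[C:3]#[N+:7][S-:4].O=[C:5]=[O:6]`

Each of the two reactions drawn here, read from left to right, is a loss of carbon dioxide from a 1,3,4-oxathiazol-2-one to a nitrile sulfide.

In both the 4-chlorophenyl member and the ethyl member the same five-membered ring reacts: S4 is bonded to N7 and to the carbonyl carbon C5, C5 to the ring oxygen O6, O6 to C3, and C3 to N7, which closes the ring. The exocyclic oxygen stays on C5. Two ring bonds break, C3-O6 and S4-C5, and no bond forms between atoms that were apart. The ring thereby opens into two fragments. One holds C5 with both its oxygens; C5-O6 rises to a double bond, and this fragment is carbon dioxide. The other is an open chain of C3, N7 and S4, drawn with a triple bond for C3-N7, a formal positive charge on N7 and a formal negative charge on S4. The one group that is changed sits directly on C3, an atom that loses a bond. The 4-chlorophenyl member carries there a benzene ring with chlorine para to the point of attachment; the ethyl member carries a two-carbon chain joined through its methylene carbon. This group stays on C3 in the nitrile sulfide.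

Both kinds of energy are asked on one set of geometries, optimised at B3LYP-D3(BJ)/def2-SVP, with the harmonic frequencies from there; for either member a barrier is the height above the reactant at its lowest located minimum; the level and the medium stay the same throughout: B3LYP-D3(BJ)/def2-SVP, in the gas phase; at 1.0 kcal/mol or less a gap counts as too close to call; the free energies are for 298.15 K, each molecule taken as an ideal gas at 1 atm.

In electronic energy the calculation gives 34.2 kcal/mol for the 4-chlorophenyl member and 32.6 kcal/mol for the ethyl member; between the two lies a gap of 1.6 kcal/mol, the ethyl member being the lower.

The 4-chlorophenyl member's barrier stands at 30.9 kcal/mol and the ethyl member's at 29.7 kcal/mol in free energy, a gap of 1.2 kcal/mol with the ethyl member as the lower.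

The change from electronic energy to free energy moves the 4-chlorophenyl member's barrier by -3.3 kcal/mol and the ethyl member's by -2.9 kcal/mol; taken as the ethyl member's barrier less the 4-chlorophenyl member's, the gap is -1.6 kcal/mol in electronic energy and -1.2 kcal/mol in free energy, a move of 0.4 kcal/mol.

For the 189 pairs counted in this class, which 157 reactions make up, by size, the median move is 3.3 kcal/mol for a barrier and 0.2 kcal/mol for a gap, and eight gaps of ten move by 0.5 kcal/mol or less; among the 73 pairs with a called gap in electronic energy the order is the same in free energy for 64, the other way round for none and too close to call for 9; this pair is one of those counted.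

As for a further pair of this class, what the gap is in electronic energy serves as the estimate in free energy, and 0.5 kcal/mol is what eight of ten keep within; a single barrier is another matter: its median move, 3.3 kcal/mol, is at least twice the gap's, 0.2 kcal/mol; these numbers are on the change of the kind of energy alone, not on how true the harmonic treatment is.

With 0.4 kcal/mol, the move of this pair's gap lies within the 0.5 kcal/mol that eight of ten keep; the pair's order holds: the ethyl member has the lower barrier in electronic energy and in free energy.

How often such an estimate holds was counted on some computed cases of the class; for further cases it may hold less often.

Outside that comparison, on the same geometries, the more reliable ωB97M-V/def2-TZVP gives electronic barriers of 42.0 kcal/mol for the 4-chlorophenyl member and 39.0 kcal/mol for the ethyl member.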